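The bromo member is drawn as `CC(=O)[N-:5]/[N+:8](C)=[N:6]/C(F)F.Br[C:4]#[CH:2]>>CC(=O)[N:5]1[N:8](C)[N:6](C(F)F)[C:4](Br)=[CH:2]1`, and the difluoromethyl member as `CC(=O)[N-:5]/[N+:8](C)=[N:6]/C(F)F.FC(F)[C:4]#[CH:2]>>CC(=O)[N:5]1[N:8](C)[N:6](C(F)F)[C:4](C(F)F)=[CH:2]1`. Read from left to right, both reactions drawn here are of one class: each is a 1,3-dipolar cycloaddition of an azimine to an alkyne.

Both the bromo member and the difluoromethyl member start from the same azimine, a chain of three nitrogen atoms. N5 at one end carries an acetyl group and a negative formal charge. The central N8 carries a methyl group and a positive formal charge, and it is double-bonded to N6. N6 at the other end carries a difluoromethyl group. The partner in each member is a terminal alkyne with the triple bond C4-C2, and C2 bears a hydrogen atom. Two bonds form in both reactions: N6-C4 and N5-C2. None of the drawn bonds breaks. N6-N8 drops to a single bond, and C4-C2 drops to a double bond. The new bonds join the two ends of the azimine chain to the two alkyne carbons, so a ring closes. The one group that is changed stands on C4: a bromine atom in the bromo member, and a difluoromethyl group, attached through its carbon, in the difluoromethyl member. It sits directly on an atom at which a new bond forms. Each product is a neutral five-membered ring of N5, N8, N6, C4 and C2, with the ring's one double bond at C4-C2. The acetyl, methyl and difluoromethyl groups remain on N5, N8 and N6, and the hydrogen atom remains on C2. The bromo member's product has bromine on C4, and the difluoromethyl member's product has difluoromethyl groups on both N6 and C4.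

No structure is optimised anew for either level: the geometries are those of B3LYP-D3(BJ)/def2-SVP; both members' barriers are counted from the separated molecules; two barriers that lie 1.0 kcal/mol or less apart count as too close to call; the kind of energy and the medium stay the same throughout: electronic energy, in the gas phase. The bromo member's barrier stands at 7.5 kcal/mol and the difluoromethyl member's at 3.7 kcal/mol at B3LYP-D3(BJ)/def2-SVP; the gap is 3.8 kcal/mol, and the lower barrier is the difluoromethyl member's. At ωB97M-V/def2-TZVP the calculation gives 14.0 kcal/mol for the bromo member and 11.0 kcal/mol for the difluoromethyl member: the two lie 3.0 kcal/mol apart, and the difluoromethyl member has the lower barrier. From B3LYP-D3(BJ)/def2-SVP to ωB97M-V/def2-TZVP the bromo member's barrier moves by +6.5 kcal/mol and the difluoromethyl member's by +7.3 kcal/mol; the difluoromethyl member's barrier less the bromo member's makes a gap of -3.8 kcal/mol before the change and of -3.0 kcal/mol after, a move of 0.8 kcal/mol. With 354 pairs of 297 reactions of this class counted, a single barrier moves by a median of 6.0 kcal/mol, the gap of a pair by a median of 0.5 kcal/mol, signs left aside; eight of ten gaps stay within 1.6 kcal/mol; the order that is called at B3LYP-D3(BJ)/def2-SVP, in 213 pairs, stands at ωB97M-V/def2-TZVP in 187, is turned round in 1 and is too close to call in 25; the class's count takes in this pair too. As for a further pair of this class, the estimate of the gap at ωB97M-V/def2-TZVP is the gap at B3LYP-D3(BJ)/def2-SVP, to within 1.6 kcal/mol in eight cases of ten; the barriers themselves move at least twice as far: 6.0 kcal/mol in the median against 0.5 kcal/mol; what is counted is what the change of level does to a pair's gap, not the error of either level. The gap of this pair moves by 0.8 kcal/mol, which lies within the 1.6 kcal/mol that covers eight cases of ten; the difluoromethyl member has the lower barrier at B3LYP-D3(BJ)/def2-SVP and at ωB97M-V/def2-TZVP alike: the order holds.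

How often such an estimate holds was counted on some computed cases of the class; for further cases it may hold less often.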